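In `Cc1ccc([C:8](=[O:1])/[CH:2]=[CH:6]\[O:7][SiH3:4])cc1>>Cc1ccc(/[C:8]([O:1][SiH3:4])=[CH:2]/[CH:6]=[O:7])cc1`, the bond O1-Si4 has to be made and the bond O7-Si4 has to be broken. These are the two bonds that appear and vanish outright: the silyl group leaves one oxygen and ends on the other.

As drawn, from left to right, this step is a 1,5-shift of a silyl group between the two oxygens of a silyl enol ether of a 1,3-dicarbonyl compound.

What does the silyl group start from? The reactant, `Cc1ccc([C:8](=[O:1])/[CH:2]=[CH:6]\[O:7][SiH3:4])cc1`, holds a ketone at C8: O1 is double-bonded to C8, and C8 is joined to C2. C2 is double-bonded to C6, and C6 carries O7, the ether oxygen that links C6 to Si4. As drawn, C8 and O7 stand cis across the C2-C6 double bond.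

Where does the silyl group arrive? The product, `Cc1ccc(/[C:8](=[CH:2]/[CH:6]=[O:7])[O:1][SiH3:4])cc1`, has the same skeleton with the roles of the oxygens exchanged. O7 is now double-bonded to C6, which makes C6 an aldehyde carbon. O1 is now the ether oxygen, single-bonded to C8 and joined to Si4. As drawn, O1 and C6 stand cis across the C8-C2 double bond.

What must happen between the two oxygens? The double bonds of the chain have to shift. C8-C2 rises to a double bond, and C2-C6 drops to a single bond. C6-O7 rises to a double bond, and O1-C8 drops to a single bond. The carbon skeleton stays whole: O1 stays on C8, and O7 stays on C6. All of these changes belong to the same step.

What sits on the reacting atoms? C8 bears a para-tolyl ring, with its methyl group para to C8. C2 and C6 each bear one hydrogen. Si4 bears three hydrogens beside the oxygen it is moving between. O1 and O7 carry nothing beyond the atoms already named. No bond of the aryl ring or of its methyl group stands among the changes. So the two ends of the chain O1, C8, C2, C6, O7 differ as drawn: the aryl ring stands at the C8 end, and a hydrogen stands at the C6 end.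

Energies are electronic, at B3LYP-D3(BJ)/def2-SVP in the gas phase, counted from the minimum at the reactant end of the path; how far a bond has come means the share made of its change in Wiberg bond order between the path's two ends. The step has a barrier of 5.2 kcal/mol and a reaction energy of +0.9 kcal/mol. The saddle point in numbers: O1-Si4 1.90 Å (bond order 0.47) and O7-Si4 1.90 Å (bond order 0.48).

There the two forming and breaking bonds have come 50% of their way on the mean; in its class, 31 steps computed alike, the median is 50% and eight of ten lie between 49% and 50%: this step lies at the upper edge of that span, within a point of its end. These steps split at their median reaction energy, +0.7 kcal/mol: the less uphill half has its saddle points at a median of 49%, the other half at 50%: within a point of each other: in this class the two halves do not part; this step is of the more uphill half. Beside two other classes computed alike, from the most downhill on, each with its median reaction energy and the median of how far the bonds have come at its saddle points: 65 steps of the kind a 1,5-electrocyclisation of a C-vinyl nitrile ylide: -42.9 kcal/mol, 25%; 47 steps of the kind an uncatalysed four-centre hydrosilylation of an imine: -28.6 kcal/mol, 46%; this step's own class, 31 steps: +0.7 kcal/mol, 50%. In this step's class the bonds have come within one point of the class's median in eight of ten or more of the steps: so much to allow for on a next step of the class.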